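What is the barrier of the step `NC(=O)CC[C@@]1(O)[C@@H]2[C@@H](O2)[C@@H](C(=C1)NC(/[CH:3]=[CH:8]/C=C/CCC)=O)O.[cH:2]1[cH:7]o[cH:1][cH:4]1>>[C@@H]12O[C@@H]1[C@@](CCC(N)=O)(O)C=C(NC([C@H:3]1[C@H:1]3O[C@H:7]([CH:2]=[CH:4]3)[C@@H:8]1/C=C/CCC)=O)[C@H]2O`, and how long are its two forming bonds at the saddle point?

The forecaster's first thought was that the furan would act as the four-carbon diene, and that the C8-C3 double bond of the substrate would act as the two-carbon partner. The forecaster was shown the drawings, the changing bonds, the method and what was asked, and no number. It reasoned that the furan would be a poor diene because it would have to give up aromatic stabilisation. The forecaster thought the substrate's double bond would be only weakly activated. It reasoned that an amide carbonyl would withdraw electrons less than an ester or ketone because its nitrogen would donate into it. It expected conjugation with the neighbouring alkene to stabilise the reactant and to be partly lost at the transition state. The forecaster expected all of this to raise the barrier. It reasoned that dispersion attraction between the large partners in the gas phase would work against that rise. It reasoned that leaving out zero-point and entropy penalties would work the same way.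

For the geometry, the forecaster reasoned that the electron-rich furan carbon C7 would attack C8 as the more electrophilic conjugate position. It expected the carbonyl group to stabilise the charge developing at C3. It expected the alkenyl group on C8 to stabilise that centre as well. The forecaster concluded that C8-C7 should be the shorter forming bond and C3-C1 the longer one. It thought the weak amide polarisation would limit the difference between them.

As drawn, C8-C7 and C3-C1 form, C2-C4 turns into a double bond, and C8-C3, C7-C2 and C4-C1 become single bonds.

In kind, the step is a Diels-Alder reaction.

A neural network potential named OrbMol v2 gave the geometries and energies. The potential approximates ωB97M-V/def2-TZVPD. Geometries and energies both include a correction from a small network trained on similar steps at the potential's target DFT level.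

Counting starts at the separate molecules, in gas-phase electronic energy.

For this step the calculation finds a 23.0 kcal/mol barrier. The blind forecast of 21.0 kcal/mol for the barrier was 2.0 kcal/mol too low. One starting conformer stands behind the barrier.

The step as a whole has a reaction energy that comes to -7.1 kcal/mol between the separated, relaxed molecules of the two sides. The two new bonds come out as a C8-C7 distance of 1.56 Å at the path's product end and a C3-C1 distance of 1.57 Å in the path's last minimum.

The next question is how far each changing bond has come. GFN2-xTB gave the Wiberg bond orders and the charges. The furan ring carries a C7-C2 bond order of 1.27 at the saddle, a C2-C4 bond order of 1.57 and a C4-C1 bond order of 1.30. The alkene of the substrate has a C8-C3 bond order of 1.37. The forming bonds have a C8-C7 bond order of 0.41 and a C3-C1 bond order of 0.34. Between the two partners, the substrate has taken up electron density at the transition state, and the furan has given up electron density at the saddle point.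

Now the distances of the forming bonds. The computed structure has C8-C7 at 2.02 Å in the transition structure. The forecast of 2.08 Å for C8-C7 lay 0.06 Å too long. The second forming bond shows C3-C1 measuring 2.17 Å in the transition state. The forecast of 2.36 Å for C3-C1 turned out 0.19 Å too long. The carbonyl group on the alkene lies away from the diene (exo), and the other approach is not told here.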